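`N#C[C:6]1=[N:8][C:3](=O)[NH:2]C1`

Student: If I swap the methyl group on C6 for a cyano group, what happens to the barrier of this ring contraction?

Tutor: Start with the drawings. The cyano member is `N#C[C:6]1=[N:8][C:3](=O)[NH:2]C1` and the methyl member is `C[C:6]1=[N:8][C:3](=O)[NH:2]C1`. Each is a five-membered ring. In it N2 is bonded to the carbonyl carbon C3, C3 is bonded to N8, and N8 is doubly bonded to C6. The whole change, written for the cyano member, is `N#C[C:6]1=[N:8][C:3](=O)[NH:2]C1>>N#C[C:6]1([N:8]=[C:3]=O)C[NH:2]1`. N2-C6 forms and N2-C3 breaks, which leaves a three-membered ring with an isocyanate group hanging on C6. The varied group sits directly on C6, an atom that takes on a new bond. At the transition state the reacting atoms form a ring of four atoms.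

From the structures alone, the forecaster pictured C6 as the carbon that would receive the incoming N2. It reasoned that a cyano group would pull electrons away from C6 and would make that carbon a readier target. It also expected the cyano group to steady the negative character that would build on C6 and N8. The forecaster thought that a methyl group would push electrons toward C6 and would steady the double bond of the reactant. The forecaster therefore expected the cyano member to have the lower barrier, and it expected a moderate gap since the charge development should be only partial.

A word on conventions: energies are given in electronic energy at ωB97M-V/def2-TZVP//B3LYP-D3(BJ)/def2-SVP in the gas phase, unless something else is named, and a barrier is counted from the minimum at the reactant end of the path. On the order of the two barriers, the blind forecast that the cyano member would have the lower barrier does not hold: the barrier in electronic energy above the minimum at the reactant end of the path at ωB97M-V/def2-TZVP//B3LYP-D3(BJ)/def2-SVP in the gas phase for the methyl member, 67.3 kcal/mol, is lower than that for the cyano member, 70.9 kcal/mol. Set side by side, the barrier in electronic energy above the minimum at the reactant end of the path at ωB97M-V/def2-TZVP//B3LYP-D3(BJ)/def2-SVP in the gas phase of the cyano member lies 3.6 kcal/mol above that of the methyl member. The blind forecast of 3.0 kcal/mol for the gap by which the cyano member would lie below the other, both barriers taken in electronic energy above the minimum at the reactant end of the path at ωB97M-V/def2-TZVP//B3LYP-D3(BJ)/def2-SVP in the gas phase, came out 6.6 kcal/mol too large.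

Now look at each saddle point, beginning with the bond to the substituted carbon. For that bond, N2-C6 at the transition state of the cyano member, 1.78 Å, is longer than that bond at the transition state of the methyl member, 1.74 Å. Within the cyano member, N2-C6 at the transition state of the cyano member, 1.78 Å, is longer than N2-C3, 1.66 Å. Within the methyl member, N2-C6 at the transition state of the methyl member, 1.74 Å, is longer than N2-C3, 1.63 Å. Before the next comparison, note that bond orders are Wiberg bond orders in the IAO basis, at B3LYP-D3(BJ)/def2-SVP. With that settled, the two members are about the same in the N2-C3 distance, the mean share of their change in bond order that the two forming and breaking bonds have made and the synchronicity, all at the transition state. As for the place along the path, the transition state is central in both members. Where the step ends is the remaining question, and there the reaction energy in electronic energy between the minima at the two ends of the path at ωB97M-V/def2-TZVP//B3LYP-D3(BJ)/def2-SVP in the gas phase for the cyano member, 27.8 kcal/mol, is lower than that for the methyl member, 30.8 kcal/mol.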